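The forecaster pictured, on seeing `CC(C)C[C@@H:2]([C:5]#[CH:6])[O:4][CH:8]=[CH2:9]`, a single cyclic shift through six atoms. The structures as drawn show what has to happen on the way to `CC(C)C[CH:2]=[C:5]=[CH:6][CH2:9][CH:8]=[O:4]`. C9-C6 forms between the end of the vinyl group and the end of the alkyne. O4-C2 breaks at the carbon that carries the isobutyl group. C8-O4 rises to a double bond and becomes the carbonyl of an aldehyde, while C9-C8 drops to a single bond. C2-C5 rises to a double bond, and with C5-C6 it makes up the allene of the product.

How long would the two bonds be at the saddle point? The forecaster reasoned that the lone pairs on the oxygen and the growing carbonyl should support some negative character on O4. It thought that the isobutyl group on C2 should help that carbon bear some positive character. The breaking carbon-oxygen bond was therefore expected to be clearly stretched. The forecaster argued that the alkyne terminus would be a hard partner for bond formation, so the new carbon-carbon bond should still be long.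

Where on the path would the saddle point lie? The forecaster reasoned that the carbonyl should be worth more than the enol ether it replaces, so energy should be released. It judged that this release and an even-looking ring of six atoms would put the transition state in the middle of the path.

How high would the climb be? The forecaster thought that a neutral rearrangement without a catalyst should need real thermal activation. It expected the alkyl group on C2 to take something off that demand.

Now the optimised saddle point. The reacting atoms form a ring of six atoms there, and the structure has a single imaginary frequency of 505i cm-1. In that mode C9-C6 makes up 45% of the stretching of the two forming and breaking bonds in the imaginary mode, and O4-C2 makes up 55% of the stretching of the two forming and breaking bonds in the imaginary mode.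

The new carbon-carbon contact comes first among the lengths. The saddle point has C9-C6 at 2.25 Å at the transition state, against C9-C6 at 1.51 Å at the product end of the path. The blind forecast of 2.25 Å for C9-C6 at the transition state is exactly the calculated value and counts as a hit.

The ether bond is next. The calculation starts with O4-C2 at 1.43 Å at the reactant end of the path and finds O4-C2 at 1.81 Å at the transition state. For this length, the forecast of 1.95 Å for O4-C2 is 0.14 Å longer than the calculated value and counts as a hit.

How far have the bonds come? A word on terms: by bond order is meant the Wiberg bond order in the IAO basis, by charge the IAO charge, at B3LYP-D3(BJ)/def2-SVP. The optimised structure carries a bond order of 0.30 for C9-C6 at the transition state and a bond order of 0.51 for O4-C2. Around the rest of the ring stand a bond order of 1.34 for C8-O4, a bond order of 1.31 for C2-C5 and a bond order of 1.55 for C9-C8, and the former triple bond has a bond order of 2.49 for C5-C6. Counted as progress, C9-C6 has made 30% of its change in bond order, and O4-C2 has made 45% of its change in bond order. As a mean, the two forming and breaking bonds have made 38% of their change in bond order on average, and along the path the bonds change in one stage. On the place of the saddle point along the path, the blind forecast that the transition state would be central does not hold: this is an early transition state.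

What do the atoms at the two ends of the ether bond carry? The oxygen goes from a charge of -0.33 e on O4 at the reactant end of the path to a charge of -0.41 e on O4 at the transition state. Its carbon partner goes from a charge of 0.09 e on C2 at the reactant end of the path to a charge of 0.04 e on C2 at the transition state.

The energies remain, and they need a convention: the level is ωB97M-V/def2-TZVP//B3LYP-D3(BJ)/def2-SVP in the gas phase and the energies are given in electronic energy, unless something else is named; a barrier is counted from the reactant at its lowest located minimum. Between the two sides of the reaction the computation yields a reaction energy in electronic energy between the separate, relaxed molecules of the two sides at ωB97M-V/def2-TZVP//B3LYP-D3(BJ)/def2-SVP in the gas phase that comes to -20.1 kcal/mol. A surrounding medium was tried as well: going from the gas phase to the SMD (solvation model based on density) continuum model of toluene at B3LYP-D3(BJ)/def2-SVP, in electronic energy, moves the barrier, counted from the reactant at its lowest located minimum, by 0.8 kcal/mol, which counts as about the same. For the other medium, going from the gas phase to the SMD (solvation model based on density) continuum model of acetonitrile at B3LYP-D3(BJ)/def2-SVP, in electronic energy, moves the barrier, counted from the reactant at its lowest located minimum, by 0.5 kcal/mol, which counts as about the same.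

What is the height of the climb itself? On the geometry's own functional the molecule faces a 28.0 kcal/mol barrier in electronic energy above the reactant at its lowest located minimum at B3LYP-D3(BJ)/def2-SVP in the gas phase. The reference treatment arrives at a 33.0 kcal/mol barrier in electronic energy above the reactant at its lowest located minimum at ωB97M-V/def2-TZVP//B3LYP-D3(BJ)/def2-SVP in the gas phase. The blind forecast of 28.0 kcal/mol for the barrier in electronic energy above the reactant at its lowest located minimum at ωB97M-V/def2-TZVP//B3LYP-D3(BJ)/def2-SVP in the gas phase lies 5.0 kcal/mol under the calculated value.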